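`C(Nc1ccc(Cl)cc1)(C(=O)N[C@H:4]([C@@H:7]1[N:1](C(C)=O)[CH2:6][CH2:5][CH2:3][CH2:2]1)c1nc(c(CCO)s1)C)=O`

A: The acetyl group on N1 and the branch on C7 ride through this step unchanged, and C7 and C4 keep their handedness.

B: Drawn out, the molecule is `C(Nc1ccc(Cl)cc1)(C(=O)N[C@H:4]([C@@H:7]1[N:1](C(C)=O)[CH2:6][CH2:5][CH2:3][CH2:2]1)c1nc(c(CCO)s1)C)=O`.

A: No bond forms or breaks: this is a piperidine ring leaving its chair.

B: The part that folds is the ring C6-C5-C3-C2-C7-N1, whose N1 carries the acetyl group and whose C7 carries C4. C6 is the other ring neighbour of N1, C2 the other ring neighbour of C7, and C5 and C3 carry only hydrogens.

A: The neural network potential OrbMol v2 supplied energies and coordinates.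

B: C4 holds a thiazole ring bearing methyl and hydroxyethyl groups, plus a nitrogen that leads through an oxalyl unit to an amide of chloroaniline.

A: Which way does C4 point from the ring, and what shape does the ring reach?

B: C4 on C7 is axial in the starting chair. The path starts from this chair, which need not be the lower one. From the chair the ring moves to a boat-like form.

A: How deep is the pucker along the way, and does N1 stay level under its acetyl group?

B: In the chair the ring's puckering amplitude is 0.53 Å, at the transition state 0.57 Å, in the boat-like form 0.71 Å. The angle sum at N1 is about 360° in the chair, 359° at the transition state and about 360° in the boat-like form.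

A: And the price of the fold?

B: Gas-phase electronic energy is meant, counted from the starting minimum, except where stated. The fold takes a climb of 6.5 kcal/mol in electronic energy to the saddle point and carries a barrier of 6.6 kcal/mol in free energy at 298 K, low modes after Grimme.

A: The path was traced from one initial conformer.

B: The step ends 5.0 kcal/mol above its start in electronic energy. In free energy at 298 K the end lies at 4.7 kcal/mol against the start.

A: The potential imitates ωB97M-V in def2-TZVPD.

B: The boat-like form sits behind a barrier of 1.5 kcal/mol in electronic energy for the way back.

A: The opposite chair lies beyond this step and was left out.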